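Which groups sit on the reacting atoms? In the nitrile oxide `CC(C)[C:3]#[N+:5][O-:7]` an isopropyl group stands on C3. C3 is triply bonded to N5, which bears a formal positive charge, and N5 is joined to O7, which bears a formal negative charge. In the enol ether `CO[C:1](C)=[CH2:2]` C1 carries a methoxy group and a methyl group, and its double bond runs to C2, a methylene end with two hydrogens and no other group.

What do these two molecules make? The step as drawn is `CC(C)[C:3]#[N+:5][O-:7].CO[C:1](C)=[CH2:2]>>CO[C@:1]1(C)[O:7][N:5]=[C:3](C(C)C)[CH2:2]1`. The two ends of the nitrile oxide's three-atom chain, C3 and O7, each find a partner in the two carbons of the double bond.

Which end goes to which? The methylene end C2 is bonded to C3 in the product, and C1, with its methoxy and methyl groups, is bonded to O7. So C3-C2 forms and O7-C1 forms, two new bonds in this one step. At the saddle point the reacting atoms C1, C2, C3, N5 and O7 form a ring of five atoms.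

What becomes of the multiple bonds? C2-C1 drops to a single bond. C3-N5 is triple in the nitrile oxide and double in the product, and the formal charges on N5 and O7 are gone as drawn.

What does the product look like? The product `CO[C@@:1]1(C)[CH2:2][C:3](C(C)C)=[N:5][O:7]1` is a ring of five atoms, running from C1 through O7, N5, C3 and C2 back to C1. C3 keeps its isopropyl group and C2 its two hydrogens. C1 now carries four different groups, the methoxy group, the methyl group, O7 and C2, so it is a stereocentre, and the product is drawn with one configuration there.

How high is the barrier to this ring closure?

Each number in a solvent rests on single points at the gas-phase geometries, in electronic energy at B3LYP-D3(BJ)/def2-SVP, and is set against the gas phase; the barrier is counted from the complex of the two partners; up to 0.5 kcal/mol counts as about the same. The calculation finds a barrier of 15.1 kcal/mol in the gas phase for this step.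

The conductor-like model lowers the barrier by 0.4 kcal/mol in acetonitrile and lowers it by 0.2 kcal/mol in toluene: both count as about the same as in the gas phase. SMD lowers the barrier by 0.3 kcal/mol in acetonitrile and raises it by 0.1 kcal/mol in toluene: both count as about the same as in the gas phase. For each solvent the two continuum models, the conductor-like one and SMD, give barriers within 0.5 kcal/mol of each other.

Charges are IAO charges. The labelled atoms are C1 and C2 of the enol ether's double bond and C3, N5 and O7 of the nitrile oxide; at them C3-C2 and O7-C1 form, C2-C1 drops to a single bond and C3-N5 drops to a double bond. At the transition state the labelled atoms bear about as much charge, signs aside, as at the reactant end of the path. Take 100 steps computed alike whose labelled atoms bear about as much charge, signs aside, at the transition state: acetonitrile in the conductor-like model lowers the barrier in 51 of them, leaves it about the same in 33 and raises it in 16; this step is among the 33 with about the same barrier; in SMD acetonitrile leaves this step's barrier about the same.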